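`O=[N+]([O-])c1ccc([C:7]#[N+:3][CH2-:9])cc1.FC(F)(F)[C:2]#[CH:4]`

Bonds to make: C7-C4 and C9-C2, with no bond drawn as breaking outright, across `O=[N+]([O-])c1ccc([C:7]#[N+:3][CH2-:9])cc1.FC(F)(F)[C:2]#[CH:4]>>O=[N+]([O-])c1ccc([C:7]2=[N:3][CH2:9][C:2](C(F)(F)F)=[CH:4]2)cc1`. The step drawn here, read from left to right, is a 1,3-dipolar cycloaddition of a nitrile ylide to an alkyne.

The ylide `[CH2-:9][N+:3]#[C:7]c1ccc([N+](=O)[O-])cc1` is a chain of three atoms: C7, N3 and C9. C7 carries a benzene ring with a nitro group in the para position, and a triple bond joins it to N3. N3 holds the formal plus charge. A single bond joins N3 to C9, a methylene end that holds the formal minus charge. The alkyne `[CH:4]#[C:2]C(F)(F)F` is a terminal one: C4 bears one hydrogen, C2 bears the trifluoromethyl group, and a triple bond joins the two.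

Each end of the ylide meets one end of the alkyne. C7-C4 is a new bond from the carbon with the aryl ring to the carbon with the hydrogen. C9-C2 is a new bond from the methylene end to the carbon with the trifluoromethyl group. C7-N3 drops to a double bond, and C4-C2 drops to a double bond.

The product `O=[N+]([O-])c1ccc([C:7]2=[N:3][CH2:9][C:2](C(F)(F)F)=[CH:4]2)cc1` has a new five-membered ring made of C7, N3, C9, C2 and C4, with two double bonds in it. N3 now holds no formal charge, and neither does C9, which remains a methylene carbon, now bonded to C2.

Gas phase, electronic energies, barriers from the complex of the two partners; the geometries come from B3LYP-D3(BJ)/def2-SVP. Between B3LYP-D3(BJ)/def2-SVP and B3LYP-D3(BJ)/def2-TZVP this step's barrier moves by +0.5 kcal/mol: from 4.7 kcal/mol to 5.2 kcal/mol. Computed alike, 61 steps of its class show a median move of +0.4 kcal/mol; the middle eight tenths reach from -0.1 kcal/mol to +0.6 kcal/mol: this step lies inside that span. At +0.4 kcal/mol the class's median move adds little, so the allowance matters most; for a next step computed alike expect the barrier at B3LYP-D3(BJ)/def2-TZVP within 0.5 kcal/mol of its barrier at B3LYP-D3(BJ)/def2-SVP plus the class's median: eight of ten or more of the counted steps lay inside. This step's own barriers, 4.7 kcal/mol at B3LYP-D3(BJ)/def2-SVP and 5.2 kcal/mol at B3LYP-D3(BJ)/def2-TZVP, differ by 0.5 kcal/mol; counting the median in, the sum is 5.1 kcal/mol, the distance 0.1 kcal/mol: within the allowance. This step belongs to the 61 steps counted.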